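Student: If I know the median barrier of a class of reactions, how far can I trust it for one member?

Tutor: How far can a class's median stand in for one of its members? Let us try it on one case and keep the answer open until the numbers arrive. Start with the drawings. The reactant is `O=[C:7](C/[CH:9]=[CH:3]\O)[NH2:5]`, an open chain with an amide group at one end and an enol at the other. The product is `O=[C:7]1C[C@@H:9]1[C@H:3](O)[NH2:5]`, in which a ring of three carbon atoms carries the ketone oxygen on C7. Reading one drawing against the other, C7-C9 forms and closes that ring, N5-C3 forms, and C7-N5 breaks, so the amino group moves from C7 to C3. C3-C9 drops to a single bond. At the saddle point the reacting atoms C7, C9, C3 and N5 make up a ring of four atoms.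

What is the class to which this case belongs, and over what is it counted? What makes these reactions one class: C7-C9 and N5-C3 form, C7-N5 breaks, and C3-C9 changes its bond order; one reactant molecule; the RGD1 data set, computed anew at B3LYP-D3(BJ)/def2-SVP. Nothing else is shared by rule. The numbers of the class are counted over the 32 reactions of this class from the RGD1 data set that we have computed anew, each with a path of our own that joins its two ends.

Now the lengths. How long is the new bond from nitrogen to carbon at the saddle points of the class? The spread runs from a 10th-percentile N5-C3 length of 1.66 Å at the transition states of the class through a median N5-C3 length of 1.89 Å to a 90th-percentile N5-C3 length of 2.05 Å. For the other two bonds the card has a 90th-percentile C7-C9 length of 2.05 Å and a 10th-percentile C7-N5 length of 1.54 Å. What does the card say for our case, and what does the optimised saddle point have? For the ring-closing bond, the class card's estimate of 1.62 Å for C7-C9 at the transition state, made without this reaction, came out 0.52 Å too short. For the nitrogen's new bond, the class card's estimate of 1.90 Å for N5-C3 at the transition state, made without this reaction, came out 0.24 Å too long. For the bond that nitrogen gives up, the class card's estimate of 1.66 Å for C7-N5 at the transition state, made without this reaction, came out 0.10 Å too long. The optimised structure itself has C7-C9 at 2.14 Å and N5-C3 at 1.66 Å and C7-N5 at 1.56 Å at the transition state. Of the two bonds at nitrogen, C7-N5 at the transition state, 1.56 Å, is shorter than N5-C3, 1.66 Å.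

Which of the changes has come further there? A word on the measure: the bond orders are of Wiberg's kind, in the IAO basis, at B3LYP-D3(BJ)/def2-SVP. By that measure, at the transition state, C7-C9 is less advanced than N5-C3, and at the transition state, N5-C3 is further along than C7-N5. As to where it lies on the path, the saddle point is central.

Only now the energies, and with them a convention: what follows is electronic energy at ωB97M-V/def2-TZVP on geometries from B3LYP-D3(BJ)/def2-SVP in the gas phase wherever nothing else is named, with each barrier counted from the minimum at the reactant end of the path. The anchor is a median barrier of the class of 79.4 kcal/mol in electronic energy above the minimum at the reactant end of the path. It is a median, a number of the class. What follows from it for our reaction? Here the class card's estimate of 79.5 kcal/mol for the barrier in electronic energy above the minimum at the reactant end of the path at ωB97M-V/def2-TZVP//B3LYP-D3(BJ)/def2-SVP in the gas phase, made without this reaction, came out 7.6 kcal/mol too high. How does the card do over its own members? The count gives a mean absolute error of 11.9 kcal/mol for the card's own estimate of the barrier in electronic energy (the median of the other members), each member left out in turn. Set against the estimate stands the calculation of this reaction itself, with a 71.9 kcal/mol barrier in electronic energy above the minimum at the reactant end of the path at ωB97M-V/def2-TZVP//B3LYP-D3(BJ)/def2-SVP in the gas phase. Where does the path end? The product minimum lies at a reaction energy of 39.8 kcal/mol in electronic energy between the minima at the two ends of the path at ωB97M-V/def2-TZVP//B3LYP-D3(BJ)/def2-SVP in the gas phase.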